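`C[C@@H:7]1N=C[O:6][CH2:9]1`

Student: What changes at C7 and C9 when this ring opens, and what barrier does the step have?

Tutor: Start from the drawing, `C[C@@H:7]1N=C[O:6][CH2:9]1>>C[CH2:7]/N=C\[O+:6]=[CH-:9]`: a methyl group sits on C7, and C9, its neighbour in the ring, is a methylene carbon that bears H9 and a second hydrogen. In this step, as in every member of its class, a carbon-hydrogen bond forms, a carbon-carbon bond breaks, a carbon-hydrogen bond breaks and a carbon-oxygen single bond becomes a double bond; the members are steps that start from one molecule, all from two public data sets and recomputed here. Membership goes by the changing bonds and by which of them share an atom, not by what else the molecule bears; the largest member has 10 non-hydrogen atoms. The reactant `C[C@H:7]1[CH2:9][O:6]C=N1` is a five-membered ring: C7 carries the ring nitrogen, which is double-bonded to a carbon with one hydrogen; that carbon is joined to O6, O6 to C9, and C9 to C7. C7 also holds one hydrogen of its own and is a stereocentre. The reacting atoms are four: C7, C9, O6 and H9. C7-C9 breaks, and the ring opens there. C9-H9 breaks and C7-H9 forms in the same step. C9-O6 rises to a double bond. At the saddle point three of the four named atoms form a ring, and the other lies outside it. The product `[CH-:9]=[O+:6]/C=N\[CH2:7]C` is an open chain in which C7 bears two hydrogens beside its methyl group and the nitrogen: an ethyl group on nitrogen. O6 carries a positive formal charge and C9, left with one hydrogen, a negative one.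

In this class one molecule passes through the saddle point; level, geometries and harmonic frequencies: B3LYP-D3(BJ)/def2-SVP, gas phase; both barriers count from the minimum at the reactant end of the path. At absolute zero the vibrations still hold energy, the zero-point energy; its change up to the saddle point corrects the electronic barrier. This step's barrier is 85.4 kcal/mol in electronic energy and 81.0 kcal/mol with zero-point energy: a correction of -4.4 kcal/mol. Over 199 counted steps of the class: a median correction of -4.3 kcal/mol, -5.3 kcal/mol to -3.2 kcal/mol for four in five; this step's correction lies inside that range. With 4.3 kcal/mol taken off, the electronic barrier met the barrier with zero-point energy within 1.1 kcal/mol in at least four of five counted steps; the same serves for a further step of the class. What the median correction gives here, 81.1 kcal/mol, misses the computed 81.0 kcal/mol by 0.1 kcal/mol: inside the margin.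

How often such an estimate holds was counted on some computed cases of the class; for further cases it may hold less often.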